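`c1cncc([S@@:2]([S:6][CH3:3])=[O:1])c1>>[CH2:3]=[S:6].c1cncc([S:2][OH:1])c1`

`Brc1ccc([S@:2]([S:6][CH3:3])=[O:1])cc1>>[CH2:3]=[S:6].Brc1ccc([S:2][OH:1])cc1`

The pair shown is made of two reactions of a single class: from left to right as drawn, a syn elimination of a thiosulfinate over five centres, giving a thiocarbonyl compound and a sulfenic acid each time.

The 3-pyridyl member and the 4-bromophenyl member share the same reacting atoms. In each, the left-hand side is one thiosulfinate molecule: a methyl group, with carbon C3 and its hydrogen H3, stands on S6; S6 is bonded to S2; and S2 carries O1 through a double bond. The right-hand side of each reaction holds two molecules. One is the thiocarbonyl compound, identical for the two members, in which C3 is doubly bonded to S6 and carries two hydrogens. The other is a sulfenic acid, in which S2 is singly bonded to O1 and O1 carries the former H3. The bonds that change are the same in both members. H3-O1 is a new bond. H3-C3 breaks, and S6-S2 breaks. C3-S6 rises to a double bond. The one group changed is the ring on S2: a 3-pyridyl group in the 3-pyridyl member and a 4-bromophenyl group in the 4-bromophenyl member. On the left-hand side, this group is bonded directly to S2, an atom whose bonds change. On the right-hand side, it stands on the same atom, now within the sulfenic acid.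

Structures are not part of the comparison: reactants and products are those of B3LYP-D3(BJ)/def2-SVP, and so are the harmonic frequencies; the reaction energies compared come from the single level B3LYP-D3(BJ)/def2-SVP, for the gas phase; both reaction energies are defined alike: the difference between the separate, relaxed molecules of the two sides, with the left-hand side subtracted; lower means more negative or less positive, and a lower member is named only where the two differ by more than 1.0 kcal/mol; each free energy is that of ideal gases at 1 atm and 298.15 K; both reactions split one molecule into two; the entropy gained with the new free motion enters only the free energy, with a minus sign.

In electronic energy the reaction energy of the 3-pyridyl member is 19.6 kcal/mol and that of the 4-bromophenyl member 20.7 kcal/mol; the two differ by 1.1 kcal/mol, with the 3-pyridyl member the lower.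

For the reaction energy in free energy the calculation returns 5.9 kcal/mol for the 3-pyridyl member and 7.0 kcal/mol for the 4-bromophenyl member: a difference of 1.1 kcal/mol, and the 3-pyridyl member lies lower.

The 4-bromophenyl member's reaction energy less the 3-pyridyl member's equals the energy of an exchange on paper, in which the 4-bromophenyl member's reaction runs forwards and the 3-pyridyl member's backwards.

The 3-pyridyl member's reaction energy shifts by -13.7 kcal/mol between electronic energy and free energy; the 4-bromophenyl member's shifts by -13.7 kcal/mol: the difference stays at +1.1 kcal/mol, the same to the tenth.

Within the class (64 counted pairs from 51 reactions), by size, reaction energies shift by 13.8 kcal/mol in the median and differences change by 0.3 kcal/mol; eight in ten differences change by no more than 0.7 kcal/mol; 52 pairs can be ranked in electronic energy, and in free energy the ranking is unchanged in 50, reversed in none and lost, as too close, in 2; this pair is part of that count.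

For one more pair from the class, take the difference in free energy to be its value in electronic energy: within 0.7 kcal/mol of that value eight times out of ten; the ranking is kept in 50 of 52 ranked pairs; single reaction energies are shifted at least twice as much, 13.8 kcal/mol against 0.3 kcal/mol in the median; the accuracy of the harmonic treatment is not what these counts test.

In this pair the difference is the same to the tenth at both settings, within the rule's 0.7 kcal/mol; in electronic energy as in free energy, the lower reaction energy belongs to the 3-pyridyl member.

How often such an estimate holds was counted on some computed cases of the class; for further cases it may hold less often.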